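`c1(-c2cn3c(n2)[C@H:7]([N:2]([C:5](=[O:4])[C@@H:6]([NH:3]C)CS)[CH2:1]C3)C(C)C)ccccc1`

Start with the neighbours. The carbonyl carbon C5 holds the oxygen O4 and the branched carbon C6, which carries a thiol-bearing methylene and the nitrogen N3 with its methyl group. The ring nitrogen N2 holds the methylene C1 and the ring carbon C7, which carries an isopropyl group and joins the imidazole. Here is the whole molecule:

`c1(-c2cn3c(n2)[C@H:7]([N:2]([C:5](=[O:4])[C@@H:6]([NH:3]C)CS)[CH2:1]C3)C(C)C)ccccc1`

The moving part is the bond C5-N2, which joins those two sets of neighbours. What happens here is a rotation about the carbon-nitrogen bond of a tertiary amide. You asked: how much energy does turning about C5-N2 cost? Behind the structures and energies stands OrbMol v2, which is a neural network potential.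

A blind forecast saw the kind of step, the drawing and a short note on the start, and no number. The forecaster took the start, with crowded C7 beside the small oxygen O4 and the methylene C1 facing branched C6, as the more comfortable rotamer, and judged the end form somewhat higher. It traced the barrier mainly to the lost donation of the nitrogen lone pair into the carbonyl, with no polar surroundings in the gas phase to stabilise the dipole of the ground state. It reasoned that the branched neighbours C6 and C7 added strain at the start, which twisting partly relieved, trimming the cost. At the transition state it pictured N2 pyramidalising, and the hydrogen on N3 or the thiol hydrogen leaning toward the freed lone pair, a gain it thought limited by the groups squeezing past. It also judged that the imidazolyl-bearing carbon, being electron-withdrawing, weakened the donation from nitrogen, which again pointed to a lower barrier. Finally, it expected C5-N2 to lose its partial double character and stretch toward a single bond.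

Now the calculation. OrbMol v2 stands in for ωB97M-V with def2-TZVPD. Here is what it gives for this molecule. The measure is gas-phase electronic energy, from the starting form. The turn crosses a saddle point 16.2 kcal/mol above the start. The barrier belongs to one starting conformer. The forecast of 16.5 kcal/mol for the barrier was 0.3 kcal/mol too high. End minus start is 0.3 kcal/mol, too little to call one the lower. The side of O4 is held by C7 in the form it leaves and by C1 in the form it reaches.

Turn next to the atoms. At the saddle point C5-N2 is 1.44 Å; it is 1.36 Å in the form it leaves and 1.37 Å in the form it reaches. On the axis at the saddle point the forecaster named 1.45 Å, which is 0.01 Å too long. In the form it leaves the total of the bond angles around N2 is 360°, at the saddle point about 335°, in the form it reaches 356°. C5-O4 goes from 1.22 Å through 1.20 Å in the transition state to 1.22 Å.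

Now read the torsions, each taken from O4. The torsion O4-C5-N2-C1 passes from about 180° through 61° at the saddle point to about -10°. The torsion angle O4-C5-N2-C7 reads -67° in the transition structure, against about 0° in the form it leaves and about -165° in the form it reaches. At the transition state both groups on N2 lean toward O4, one on each face of the carbonyl plane.

Step outward to the branched carbon C6 and its nitrogen N3. The dihedral angle N3-C6-C5-O4 reads -110° at the saddle point, against about 130° in the form it leaves and about -25° in the form it reaches. A turn about C6-C5 comes with the motion.

Just one of the two ways over the top was followed.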